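Here is the molecule, and we can begin at its allyl end: `C=CCn1c2c([n:8](c1=O)[C@H:6]1[O:3][C@@H:9]([CH2:7][N:2]([CH:1](c3ccccc3)c3ccccc3)[CH2:5]1)[CH2:4]O)nc(N)nc2O`

The allyl group sits on a nitrogen of the five-membered ring of the fused base, beside the ring carbonyl. The six-membered ring fused to it carries an amino group and a hydroxyl group. From the five-membered ring, N8 leads to C6, which belongs to a saturated six-membered ring running C6, C5, N2, C7, C9, O3. N2 holds C1, the carbon of the diphenylmethyl group, and C9 holds C4, the carbon of the hydroxymethyl group. What happens here is a morpholine ring moving out of its chair. Those six ring atoms are the moving part, and no bond forms or breaks along the way. The source of both geometries and energies is OrbMol v2 (a neural network potential). The path has a defined starting shape and a defined end. The chair is the one in which N8 on C6 is axial, C1 on N2 is equatorial and C4 on C9 is equatorial. The path starts from this chair, which need not be the lower one. The two minima are a chair and a twist-boat.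

The forecaster, with only the drawing and the motion to go on, treated the morpholine as an ordinary saturated six-membered ring, softened by cheaper torsions about its carbon-oxygen and carbon-nitrogen bonds and by the freedom of N2 to flatten a little. The forecaster took the axial N8 on C6 as stabilising, with O3 donating into the C6-N8 bond, and reasoned that twisting would give up part of that overlap. The forecaster also saw the large flat base pressing on the axial hydrogen of C9 and the axial side of N2, and judged that partial release in the twist-boat would more than repay the loss. The diphenylmethyl group on N2 seemed comfortable at the start, and the forecaster thought it could swing to a pseudo-equatorial position with little new crowding, though its phenyl rings might add a touch to the barrier. The forecaster kept the hydroxymethyl group pseudo-equatorial and imagined its hydroxyl finding a better hydrogen bond in the twisted shape, with O3, N2 or the carbonyl. Overall, the forecaster settled on a normal barrier near half-chair strain and a moderately uphill twist-boat, a little below the parent ring.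

The potential imitates ωB97M-V/def2-TZVPD. Here is what the path gave. The scale is gas-phase electronic energy, from the starting minimum. The ring climbs from the chair over a 6.7 kcal/mol barrier. The path was followed from a single initial conformer. The second minimum sits 5.6 kcal/mol above the first. The twist-boat then has a barrier of 1.1 kcal/mol for the way back. In the chair the total pucker of the ring is 0.54 Å, at the saddle point 0.62 Å, in the twist-boat 0.76 Å. The angle sum at N2 goes from about 335° in the chair to 332° at the saddle point and to about 335° in the twist-boat. The other chair lies beyond this step and was not calculated. That leaves the two verdicts for this step. The forecast of 9.5 kcal/mol for the barrier ended up 2.8 kcal/mol too high. The guess for the end minus the start, 4.5 kcal/mol, lay 1.1 kcal/mol too low.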